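Which bonds have to be made and broken, by atom label, in `C[C@@H:5]1[CH:6]=[C:7](C(F)(F)F)[CH2:1][C:4](=O)[O:9]1>>C/[CH:5]=[CH:6]/[C:7](C(F)(F)F)=[CH2:1].O=[C:4]=[O:9]`, and how high is the barrier of this step?

As drawn, from left to right, this step is a retro-hetero-Diels-Alder loss of carbon dioxide from a 3,6-dihydro-2-pyranone to a diene.

C1-C4 and C5-O9 break: these are the two single bonds that tie the carbon dioxide unit into the ring. C1-C7 rises to a double bond, C6-C5 rises to a double bond, and O9-C4 rises to a double bond, while C7-C6 drops to a single bond. No new bond joins two atoms that were unbonded in the reactant.

The reactant is a single ring of six atoms, closed in the order C5, C6, C7, C1, C4, O9. C4 is the carbonyl carbon of a cyclic ester: it holds an oxygen outside the ring by a double bond, and it is joined to the ring oxygen O9 and to the methylene carbon C1. C1 bears two hydrogens and links C4 to C7. C7 bears the trifluoromethyl group, and the ring double bond runs from it to C6, which bears one hydrogen. C5 is the stereocentre: it bears a methyl group and one hydrogen, and it links C6 to O9.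

The product side has no ring. The new open chain is a diene with a methylene end at C1 and the trifluoromethyl group on C7, and its C6-C5 double bond is drawn trans, with the methyl group on C5. C4 departs with both its oxygens as carbon dioxide, a second molecule.

Counted from the reactant at its lowest located minimum: electronic energies, gas phase, geometries from B3LYP-D3(BJ)/def2-SVP throughout.

The barrier of this step: 38.8 kcal/mol at B3LYP-D3(BJ)/def2-SVP; 36.1 kcal/mol at B3LYP-D3(BJ)/def2-TZVP; the move, -2.7 kcal/mol.

That move has a median of -2.9 kcal/mol in its class (476 steps computed alike) and runs from -3.5 kcal/mol to -2.3 kcal/mol in eight of ten: this step lies inside that span.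

Add the class's median to a barrier at B3LYP-D3(BJ)/def2-SVP: in eight of ten or more of these steps the sum lay within 0.6 kcal/mol of the barrier at B3LYP-D3(BJ)/def2-TZVP; on a next step of the class allow for as much.

For this step too the sum came within the allowance: 35.9 kcal/mol, 0.2 kcal/mol from its barrier at B3LYP-D3(BJ)/def2-TZVP. With the geometries unchanged, a better level, ωB97M-V/def2-TZVP, gives this step a barrier of 45.0 kcal/mol.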